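Student: Which bonds have to be made and broken in `CC(=O)[C:1]#[N+:2][O-:9].c1csc([C:3]#[CH:8])c1>>CC(=O)[c:1]1[n:2][o:9][c:3](-c2cccs2)[cH:8]1`, and what does each side of this step hold?

Tutor: Two bonds have to be made, C1-C8 and O9-C3. No pair of bonded atoms is parted in the drawing. C1-N2 and C8-C3, triple bonds on the left, are double bonds in the product's ring, written in alternating form. As drawn, from left to right, this step is a 1,3-dipolar cycloaddition of a nitrile oxide to an alkyne.

On the left stand two separate molecules. The nitrile oxide `CC(=O)[C:1]#[N+:2][O-:9]` has its triple bond between C1 and N2, with a formal positive charge on N2 and a formal negative charge on O9. An acetyl group sits on C1. The alkyne `[CH:8]#[C:3]c1cccs1` is terminal: C8 bears a hydrogen, and C3 bears a thiophene ring, attached through the ring carbon next to sulfur.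

On the right stands one neutral molecule, the isoxazole `CC(=O)[c:1]1[cH:8][c:3](-c2cccs2)[o:9][n:2]1`, whose five-membered ring holds an oxygen and a nitrogen side by side. The formal charges on N2 and O9 are absent from it. The new C1-C8 bond joins the carbon with the acetyl group to the carbon with the hydrogen, and the new O9-C3 bond joins the oxygen to the carbon with the thiophene ring.

A single level serves throughout, B3LYP-D3(BJ)/def2-SVP in the gas phase, for geometries and harmonic frequencies too; throughout this class two molecules become one; both reaction energies are taken between the separate, relaxed molecules of the two sides, the reactant side's energy being taken off the product side's. This step's reaction energy is -85.0 kcal/mol in electronic energy and -80.4 kcal/mol with zero-point energy: a correction of +4.6 kcal/mol. Every vibration keeps some energy even at absolute zero, its zero-point energy; one molecule made from two has more vibrations than the two had together. Class aside, over 22,029 computed steps in which two molecules become one, none larger than 28 non-hydrogen atoms, the median of the corrections is +4.5 kcal/mol and four in five fall between +3.4 kcal/mol and +5.6 kcal/mol; for a similar step of a class not counted here: add 4.5 kcal/mol to its electronic reaction energy; margin 1.1 kcal/mol. That margin comes from the classes counted, most of them cycloadditions, and holds less often outside them. The 231 steps counted for this class have their median correction at +4.7 kcal/mol, and four in five of the corrections lie between +3.9 kcal/mol and +5.1 kcal/mol; the step told here stands inside that range. On a further step of the class the estimate of the reaction energy with zero-point energy is its electronic reaction energy plus 4.7 kcal/mol, give or take 0.8 kcal/mol, that range's farthest reach from its median; neither margin says how accurate a reaction energy is at this level: each measures the spread of the correction. On this step, by the count of molecules alone, -85.0 kcal/mol plus 4.5 kcal/mol gives -80.5 kcal/mol, 0.1 kcal/mol from the computed -80.4 kcal/mol: inside the count's margin of 1.1 kcal/mol. Worked with the class's median, -85.0 kcal/mol plus 4.7 kcal/mol comes to -80.3 kcal/mol, 0.1 kcal/mol from the computed -80.4 kcal/mol, inside the class's margin of 0.8 kcal/mol; of the two rules neither lands nearer.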